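`O=[C:9]1[CH2:4][CH:3]=[C:1](C(F)(F)F)[CH2:5][O:7]1`

A: The two rings differ in one group on C1: `O=C1CC=C(C(F)(F)F)CO1` carries a trifluoromethyl group there, and `COC1=CCC(=O)OC1` carries a methoxy group. Both rings have six atoms, and the rest of the two structures is the same.

B: Where does that group stand relative to the reacting atoms?

A: Look at the step in the trifluoromethyl member, `O=[C:9]1[CH2:4][CH:3]=[C:1](C(F)(F)F)[CH2:5][O:7]1>>O=[C:9]=[O:7].FC(F)(F)[C:1]([CH:3]=[CH2:4])=[CH2:5]`. C4-C9 breaks and C5-O7 breaks. Carbon dioxide leaves and a diene remains. C1-C5, C4-C3 and O7-C9 rise to double bonds, and C3-C1 drops to a single bond. No bond to C1 forms or breaks, and C1 stands next to C5, one end of C5-O7.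

B: What does the swap do to the barrier, then? And what happens at each of the two breaking bonds?

A: The barrier comes first. For the energies, unless something else is named, an energy here is an electronic energy at ωB97M-V/def2-TZVP on geometries from B3LYP-D3(BJ)/def2-SVP in the gas phase, and a barrier is counted from the reactant at its lowest located minimum. In the calculation, from the trifluoromethyl member to the methoxy member the barrier in electronic energy above the reactant at its lowest located minimum at ωB97M-V/def2-TZVP//B3LYP-D3(BJ)/def2-SVP in the gas phase goes up by 3.9 kcal/mol, from 46.9 kcal/mol to 50.8 kcal/mol.

B: Now the transition states. Begin at C5, the atom beside the group.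

A: For the bonds and atoms, the bond orders are of Wiberg's kind, in the IAO basis and the charges are IAO charges, at B3LYP-D3(BJ)/def2-SVP. At the carbon beside the group, C5-O7 at the transition state of the trifluoromethyl member, 2.10 Å, is shorter than that bond at the transition state of the methoxy member, 2.16 Å.

B: And at the other breaking bond, over on the far side of the ring?

A: There, C4-C9 at the transition state of the trifluoromethyl member, 1.83 Å, is longer than that bond at the transition state of the methoxy member, 1.73 Å.

B: Which of the two bonds has come further in each member?

A: C5-O7 is further along than C4-C9 at the transition state of the trifluoromethyl member, and at the transition state of the methoxy member, C5-O7 is further along than C4-C9. As for the place on the path, the transition state is central in both members.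

B: What about charge on the reacting atoms, starting again at C5?

A: The charge on C5 at the transition state of the trifluoromethyl member, -0.08 e, is more positive than that at the transition state of the methoxy member, -0.16 e. At the other end of the breaking bonds, the two members are about the same in the charge on C4 and the charge on C9, all at the transition state.

B: Where does each member end up once the two molecules have separated?

A: At the end of the step, the reaction energy in electronic energy between the separate, relaxed molecules of the two sides at ωB97M-V/def2-TZVP//B3LYP-D3(BJ)/def2-SVP in the gas phase for the methoxy member, 0.4 kcal/mol, is lower than that for the trifluoromethyl member, 1.9 kcal/mol.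

B: And the barriers from the method that gave the geometries?

A: There the computed result is that the barrier in electronic energy above the reactant at its lowest located minimum at B3LYP-D3(BJ)/def2-SVP in the gas phase for the methoxy member, 45.0 kcal/mol, is higher than that for the trifluoromethyl member, 42.2 kcal/mol.

B: Does the C4-C9 distance at the transition state go along with the barrier in this pair?

A: In this pair the lower barrier in electronic energy above the reactant at its lowest located minimum at ωB97M-V/def2-TZVP//B3LYP-D3(BJ)/def2-SVP in the gas phase goes with the longer C4-C9 distance at the transition state.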